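`C[C:3]#[N+:4][CH-:7][C:5](CC#N)=[CH2:1]>>C[C:3]1=[N:4][CH:7]=[C:5](CC#N)[CH2:1]1`

`C[C:3]#[N+:4][CH-:7][C:5](Oc1ccccc1)=[CH2:1]>>C[C:3]1=[N:4][CH:7]=[C:5](Oc2ccccc2)[CH2:1]1`

The two reactions shown share their class: either one, taken from left to right as drawn, is a 1,5-electrocyclisation of a C-vinyl nitrile ylide.

Same in the cyanomethyl member and the phenoxy member: the reacting skeleton, a chain of C3, N4, C7, C5 and C1, with a methyl group on C3. The left-hand side of each reaction is one open-chain molecule. There C3 is triply bonded to N4, N4 carries a formal plus charge, C7 carries one hydrogen and a formal minus charge, and C1 is a methylene end double-bonded to C5. The right-hand side of each reaction is one neutral molecule with a five-membered ring. The new bond is C3-C1, which joins the two ends of the chain and closes the ring. No pair of atoms bonded on the left-hand side comes apart. C5-C1 drops to a single bond and C7-C5 rises to a double bond. C3-N4 is triple on the left-hand side and double on the right-hand side. The one changed group is the cyanomethyl group, bonded through its methylene carbon, in the cyanomethyl member and the phenoxy group, bonded through oxygen, in the phenoxy member. On both sides it sits on C5, an atom whose bonds change, and C5 is next to C1, one end of the new bond.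

For both members the reaction energy is taken between the reactant and the product, each at its lowest located minimum, right-hand side less left-hand side; the same structures, optimised at B3LYP-D3(BJ)/def2-SVP, are used for both kinds of energy, and the harmonic frequencies come from that level; which member has the lower, that is the more negative, reaction energy is said only for differences above 1.0 kcal/mol; the level B3LYP-D3(BJ)/def2-SVP and the gas phase are common to the four reaction energies; in the free energies the temperature is 298.15 K and each molecule is an ideal gas at 1 atm.

The cyanomethyl member's reaction energy in electronic energy amounts to -41.4 kcal/mol, the phenoxy member's to -38.9 kcal/mol, so that the cyanomethyl member lies 2.5 kcal/mol lower.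

The cyanomethyl member has a reaction energy of -38.1 kcal/mol in free energy, the phenoxy member one of -34.8 kcal/mol: the cyanomethyl member is lower in reaction energy by 3.3 kcal/mol.

The phenoxy member's reaction energy less the cyanomethyl member's equals the energy of an exchange on paper, in which the phenoxy member's reaction runs forwards and the cyanomethyl member's backwards.

The step from electronic energy to free energy changes the reaction energy of the cyanomethyl member by +3.3 kcal/mol and that of the phenoxy member by +4.1 kcal/mol: the difference goes from +2.5 kcal/mol to +3.3 kcal/mol, a change of 0.8 kcal/mol.

The count for this class covers 121 pairs built from 108 reactions: signs aside, the median is 3.9 kcal/mol for a reaction energy's shift and 0.7 kcal/mol for a difference's change, and 1.1 kcal/mol bounds the change in eight pairs out of ten; a lower member can be named in electronic energy in 82 pairs: in free energy the same member is lower in 79, the other in none, and the call is too close in 3; the pairs counted for the class include this pair.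

If a pair is a new one of this class, the difference in electronic energy is kept as the estimate in free energy, with 1.1 kcal/mol either way covering eight cases out of ten; of the 82 ranked pairs the ranking survives in 79; a difference changes by 0.7 kcal/mol in the median, a reaction energy on its own shifts by 3.9 kcal/mol: at least twice as much; the 1.1 kcal/mol reflects how the differences scatter, not how accurate the harmonic treatment is.

Held against that rule, this pair's difference changes by 0.8 kcal/mol, within the rule's 1.1 kcal/mol; and the cyanomethyl member keeps the lower reaction energy from electronic energy to free energy.

How often such an estimate holds was counted on some computed cases of the class; for further cases it may hold less often.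

With the geometries unchanged, a better level, ωB97M-V/def2-TZVP, gives electronic reaction energies of -51.1 kcal/mol for the cyanomethyl member and -47.1 kcal/mol for the phenoxy member.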